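`C=[C:3]([C:2](C)=O)/[CH:5]=[CH:4]/C`

Question: what does replacing the methyl group on the carbonyl carbon C2 by an amino group do to the shift of that carbonyl group from C3 to C4?

The bonds come first. C2-C4 forms and C2-C3 breaks. In the drawn structures C3-C5 rises to a double bond and C5-C4 drops to a single bond. The methyl member reads `C=[C:3]([C:2](C)=O)/[CH:5]=[CH:4]/C>>C=[C:3]=[CH:5][CH:4](C)[C:2](C)=O`, and the amino member reads `C=[C:3]([C:2](N)=O)/[CH:5]=[CH:4]/C>>C=[C:3]=[CH:5][CH:4](C)[C:2](N)=O`. In the reactant, C2 hangs on C3 of a diene; in the product, C2 hangs on C4 beside a methyl group, and C3 is the middle carbon of an allene. The reacting atoms C2, C3, C5 and C4 form a ring of four atoms at the transition state.

The one change sits on C2 itself, the atom that gives up one bond and takes on another. The reactants are `C=[C:3](/[CH:5]=[CH:4]/C)[C:2](C)=O` and `C=[C:3](/[CH:5]=[CH:4]/C)[C:2](N)=O`. What is open? How high is the barrier in each member? What charge does C2 carry at the saddle point? How evenly do the bonds change, and where does the step come out in energy?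

On conventions, energies are given in electronic energy at B3LYP-D3/TZVP in the gas phase, unless something else is named, and a barrier is counted from the reactant as the data set optimised it on its own. The energies are the RGD1 data set's own, at B3LYP-D3/TZVP; the set assigned each saddle point to its reaction with a trained classifier and reports no path followed from any of them at a DFT level; bond orders and charges are ours, at B3LYP-D3(BJ)/def2-SVP on the data set's geometries. For the barrier, the calculation finds that going from the methyl member to the amino member raises the barrier in electronic energy at B3LYP-D3/TZVP in the gas phase (above the reactant as the data set optimised it on its own) by 5.3 kcal/mol, from 80.1 kcal/mol to 85.4 kcal/mol.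

Now the two transition states, side by side. For what follows, bond orders are Wiberg bond orders in the IAO basis and charges are IAO charges, at B3LYP-D3(BJ)/def2-SVP on the data set's geometries. The changed group stands on C2, and the charge on that atom is the thing to ask about: the charge on C2 at the transition state of the amino member, 0.38 e, is more positive than that at the transition state of the methyl member, 0.33 e. For the two bonds at C2 and for the other reacting atoms, the two members are about the same in the mean share of their change in bond order that the two forming and breaking bonds have made, the charge on C3 and the charge on C4, all at the transition state. As to position, the transition state is central in both members. How evenly do the four bonds change? The computed structures show a synchronicity of 0.96 at the transition state of the methyl member and a synchronicity of 0.91 at the transition state of the amino member. What remains is the energy of the product side, where the reaction energy in electronic energy at B3LYP-D3/TZVP in the gas phase (between the molecules of the two sides, each as the data set optimised it on its own) for the methyl member, 13.1 kcal/mol, and that for the amino member, 13.5 kcal/mol, are about the same.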